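The methoxymethyl member: `COC[C:5](COC)=[S+:6][O-:2].FC(F)(F)[C:4]#[CH:3]>>COC[C:5]1(COC)[S:6][O:2][C:4](C(F)(F)F)=[CH:3]1`. The cyanomethyl member: `N#CC[C:5](CC#N)=[S+:6][O-:2].FC(F)(F)[C:4]#[CH:3]>>N#CC[C:5]1(CC#N)[S:6][O:2][C:4](C(F)(F)F)=[CH:3]1`.

As drawn, from left to right, either reaction is a 1,3-dipolar cycloaddition of a sulfine (a thiocarbonyl oxide) to an alkyne.

The single change between the two structures lies in the group on C5: the methoxymethyl member carries two methoxymethyl groups there, and the cyanomethyl member carries two cyanomethyl groups. Each such group is joined to C5 through its methylene carbon; the methoxymethyl group ends in a methyl ether, the cyanomethyl group in a nitrile. The rest of the drawing is common to both reactions. In the sulfine, C5 is doubly bonded to S6 and S6 is singly bonded to O2, with a formal positive charge on S6 and a formal negative charge on O2. The partner is a terminal alkyne: C3 bears the hydrogen, C4 bears the trifluoromethyl group, and a triple bond joins the two atoms. Two bonds form, C5-C3 and O2-C4, and no bond breaks as drawn. C5-S6 drops to a single bond, and C3-C4 drops to a double bond. The changed group therefore sits directly on a reacting atom, C5, which gains a bond to C3. Each product is a neutral ring of five atoms, running C5, S6, O2, C4, C3. In it, C5 is a saturated ring carbon holding the two varied groups, and the trifluoromethyl group stays on C4, now bonded to O2.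

A barrier means, for both members, the height above the separated molecules; gaps of 1.0 kcal/mol or less are left uncalled; each structure is the one optimised in the gas phase, and the solvent model is laid on it by a single point; all barriers here are electronic energies from one level, B3LYP-D3(BJ)/def2-SVP.

For the methoxymethyl member the barrier in the gas phase is 8.0 kcal/mol, for the cyanomethyl member it is 10.7 kcal/mol; the gap is 2.7 kcal/mol, and the lower barrier is the methoxymethyl member's.

The methoxymethyl member's barrier stands at 8.8 kcal/mol and the cyanomethyl member's at 12.2 kcal/mol in a conductor-like polarizable continuum model of toluene, a gap of 3.4 kcal/mol with the methoxymethyl member as the lower.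

The barriers move by +0.8 kcal/mol for the methoxymethyl member and by +1.5 kcal/mol for the cyanomethyl member between the gas phase and the conductor-like model of toluene: the gap (the cyanomethyl member's barrier less the methoxymethyl member's) goes from +2.7 kcal/mol to +3.4 kcal/mol and so moves by 0.7 kcal/mol.

With 562 pairs of 457 reactions of this class counted, a barrier's move has a median size of 1.6 kcal/mol, a gap's move one of 0.2 kcal/mol, and eight of ten gaps move by no more than 0.5 kcal/mol; the order that is called in the gas phase, in 276 pairs, stands in the conductor-like model of toluene in 243, is turned round in none and is too close to call in 33; this pair is one of those counted.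

Should a further pair of this class come up, the gap in the conductor-like model of toluene is usually found within 0.5 kcal/mol of the gap in the gas phase; against a gap's 0.2 kcal/mol, a barrier's own median move is 1.6 kcal/mol: twice as much or more; these numbers are on the change of medium alone, not on how true the continuum model is.

This pair's own move of the gap, 0.7 kcal/mol, lies beyond the 0.5 kcal/mol of eight in ten; the pair's order holds: the methoxymethyl member has the lower barrier in the gas phase and in the conductor-like model of toluene.

How often such an estimate holds was counted on some computed cases of the class; for further cases it may hold less often.

The def2-SVP basis is too small for the bonds of oxidised sulfur. The gas-phase barriers are better taken from ωB97M-V/def2-TZVP, which on the same geometries gives 18.1 kcal/mol for the methoxymethyl member and 20.4 kcal/mol for the cyanomethyl member.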